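Start with the groups around the reacting atoms in `CC[C@:5](CC(F)(F)F)([CH2:7]C)[S@@:4](C)=[O:1]>>CC/[C:5](CC(F)(F)F)=[CH:7]/C.C[S:4][OH:1]`. As drawn, from left to right, this step is a sulfoxide syn elimination. C5 carries the sulfur S4, a trifluoroethyl group and two ethyl groups, and the methylene carbon of one of those ethyl groups is C7. C7 bears a methyl group and two hydrogens, one of them named H7. S4 bears a methyl group and the oxygen O1, drawn doubly bound to it. The product side has two separate molecules. One is an alkene with a double bond between C5 and C7. Its C5 bears the ethyl and trifluoroethyl groups, and its C7 bears a methyl group and one hydrogen, with that methyl drawn trans to the ethyl group on C5. The other is a small molecule with a methyl group on S4, S4 singly bound to O1, and the former H7 on O1. H7-O1 forms as the new bond. H7-C7 breaks, and H7 passes from C7 to O1. C5-S4 breaks, which separates the sulfur fragment from the carbon skeleton. C7-C5 rises to a double bond. Each reaction energy is taken between the separate, relaxed molecules of the two sides; the comparison is of electronic energies in the gas phase; only the level of the energy changes: the geometries are those of B3LYP-D3(BJ)/def2-SVP. The reaction energy of this step is -1.9 kcal/mol at B3LYP/def2-SVP, 9.0 kcal/mol at B3LYP-D3(BJ)/def2-SVP; the shift is +10.9 kcal/mol; so the reaction energy changes sign with the level. In this class, with 87 steps counted, the median shift is +7.5 kcal/mol and eight of ten fall between +6.2 kcal/mol and +11.4 kcal/mol; this step, one of those counted, lies inside that span. With a further step of this class in hand, the estimate of the reaction energy at B3LYP-D3(BJ)/def2-SVP is the value at B3LYP/def2-SVP plus 7.5 kcal/mol, usually to within 3.9 kcal/mol (how far the span above reaches from its median); such a margin covers the move from one level to the other and says nothing of the error left at the second. On this step: -1.9 kcal/mol plus 7.5 kcal/mol gives 5.6 kcal/mol, where B3LYP-D3(BJ)/def2-SVP gives 9.0 kcal/mol, a gap of 3.4 kcal/mol, inside the margin.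

How often such an estimate holds was counted on some computed cases of the class; for further cases it may hold less often.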